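`C[S:1]Cc1c(F)c(F)c(F)c(F)c1F.COC(=O)[CH2:9][Br:8]`

Let us start with what the drawing gives us. S1 carries a methyl group and a methylene that leads to a ring with five fluorines. C9 is a methylene carbon, with Br8 on one side and the ester group on the other. On the board we write `C[S:1]Cc1c(F)c(F)c(F)c(F)c1F.COC(=O)[CH2:9][Br:8]>>COC(=O)[CH2:9][S@@+:1](C)Cc1c(F)c(F)c(F)c(F)c1F.[Br-:8]`. As drawn, from left to right, this step is a bimolecular alkylation of a sulfide by an alkyl halide to a sulfonium salt. Two bonds are at stake: S1-C9 forms and C9-Br8 breaks. Both partners are neutral as drawn, and the right-hand side holds a sulfonium cation and a bromide anion.

What would we look for from these structures alone? The forecaster reasoned that S1 would attack C9 from the back, with S1, C9 and Br8 roughly in line. It reasoned that the path would run through a single transition state with no intermediate. The forecaster expected the ester group next to C9 to speed the displacement. It expected the fluorinated ring to make S1 a somewhat weaker donor, and it thought that this should raise the barrier a little. Bromide should be a good leaving group, the forecaster reasoned. From all this the forecaster guessed one figure for the barrier above the complex of the two partners. The forecaster reasoned that bromine would leave as sulfur arrives. It concluded that the two bonds would change together. The forecaster judged that the transition state would be central.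

Now we walk the path from the reactant end, and we fix our terms as we set out: what follows is electronic energy at B3LYP-D3(BJ)/ma-def2-SVP (with p functions on hydrogen) in a conductor-like polarizable continuum model of acetonitrile wherever nothing else is named, with each barrier counted from the complex of the two partners; the geometries were optimised in that medium too. Bond orders are Wiberg bond orders in the IAO basis and charges are IAO charges.

We put our eye on S1, C9 and Br8: at 4% of the stretch of the path in which the bonds change the electronic energy at B3LYP-D3(BJ)/ma-def2-SVP (with p functions on hydrogen) in a conductor-like polarizable continuum model of acetonitrile is 3.9 kcal/mol above the complex of the two partners, with S1-C9 at 2.87 Å (bond order 0.06), C9-Br8 at 2.08 Å (0.88).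

Where does the transition state lie? The transition state comes at 49% of the stretch of the path in which the bonds change. The blind forecast that the transition state would be central holds: judged by how far the bond changes have come at the transition state, 49% on average (under 40% early, over 60% late), the transition state is central; the per cent of the stretch says where it lies on the way, which is another measure.

How high is the climb at that point? The calculation gives a barrier of 20.3 kcal/mol in electronic energy above the complex of the two partners at ωB97M-V/def2-TZVP//B3LYP-D3(BJ)/ma-def2-SVP (with p functions on hydrogen) in a conductor-like polarizable continuum model of acetonitrile. Beside it stands a barrier of 13.6 kcal/mol in electronic energy above the complex of the two partners at B3LYP-D3(BJ)/ma-def2-SVP (with p functions on hydrogen) in a conductor-like polarizable continuum model of acetonitrile. The blind forecast of 20.0 kcal/mol for the barrier in electronic energy above the complex of the two partners at B3LYP-D3(BJ)/ma-def2-SVP (with p functions on hydrogen) in a conductor-like polarizable continuum model of acetonitrile came out 6.4 kcal/mol too high.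

Now we take the two bonds one at a time: S1-C9 reaches half of its change at 54% of the stretch of the path in which the bonds change; C9-Br8 reaches half of its change at 45% of that stretch. The blind forecast that the two bonds would change together along the path has the numbers leaning against it: they put C9-Br8 ahead of S1-C9, though not by enough on every measure for a firm call.

And the profile as a whole? The forecast that the path would run in one stage holds: the path has a single stage.

We go on along the path and look at S1-C9 and C9-Br8 once more: at 96% of the stretch of the path in which the bonds change the electronic energy at B3LYP-D3(BJ)/ma-def2-SVP (with p functions on hydrogen) in a conductor-like polarizable continuum model of acetonitrile is 2.0 kcal/mol above the complex of the two partners, with S1-C9 at 1.91 Å (bond order 0.89), C9-Br8 at 2.95 Å (0.06).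

The point at 96% of that stretch is not the path's end: its energy stands 9.9 kcal/mol above the minimum at the product end of the path. The step as a whole has a -7.9 kcal/mol reaction energy in electronic energy between the minima at the two ends of the path at B3LYP-D3(BJ)/ma-def2-SVP (with p functions on hydrogen) in a conductor-like polarizable continuum model of acetonitrile.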